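Nothing has to be broken as drawn: two bonds have to be made in `[F:6][C:9][F:2].CC(C)(c1cccc([N+](=O)[O-])c1)[C:1]#[CH:8]>>CC(C)(c1cccc([N+](=O)[O-])c1)[C:1]1=[CH:8][C@@:9]1([F:6])[F:2]`, C9-C8 and C9-C1, and C8-C1 is a triple bond on the left and a double bond on the right. As drawn, from left to right, this step is an addition of a singlet carbene to an alkyne (a cyclopropene forms).

The carbene `[F:6][C:9][F:2]` consists of C9 with F6 and F2 attached to it; these two fluorines are the only substituents that C9 carries, and both stay on C9 through the step. The alkyne `[CH:8]#[C:1]C(C)(C)c1cccc([N+](=O)[O-])c1` supplies C1 and C8, joined by the triple bond at the end of the molecule. These two carbons carry different groups. C8 is the terminal carbon and bears one hydrogen. C1 bears a quaternary carbon, which in turn carries two methyl groups and a benzene ring. That ring has a nitro group in the meta position relative to the quaternary carbon, with the formal positive charge on nitrogen and the formal negative charge on one oxygen. C9 has to bond to both ends of the alkyne unit, the end with the hydrogen and the end with the quaternary carbon. The methyl groups, the benzene ring and the nitro group stand outside the bonds that change, and each is attached in the product as it is in the alkyne. The product `CC(C)([C:1]1=[CH:8][C:9]1([F:6])[F:2])c1cccc([N+](=O)[O-])c1` holds one new ring of three carbons, C1, C8 and C9, in which C9 bears F6 and F2 beside its two ring bonds, C8 its hydrogen and C1 the quaternary carbon.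

Electronic energies in the gas phase, barriers from the separated molecules; both levels on geometries from B3LYP-D3(BJ)/def2-SVP. Between B3LYP-D3(BJ)/def2-SVP and ωB97M-V/def2-TZVP this step's barrier moves by +7.1 kcal/mol: from 3.8 kcal/mol to 10.9 kcal/mol. Eight of ten of the 46 steps of its class computed alike show a move between +5.7 kcal/mol and +7.3 kcal/mol, with a median of +6.7 kcal/mol: this step lies inside that span. A next step of this class computed alike: its barrier at B3LYP-D3(BJ)/def2-SVP plus the class's median, give or take 1.0 kcal/mol, is what to expect at ωB97M-V/def2-TZVP: it held in eight of ten or more of these steps. For this step too the sum came within the allowance: 10.5 kcal/mol, 0.4 kcal/mol from its barrier at ωB97M-V/def2-TZVP; without the median added the miss is 7.1 kcal/mol; this step is itself among the 46 steps counted.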